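Let us put the step on the board: `CC(C)Cc1ccc[c:3](-[c:1]2[n:4][o:2][c:6](=O)[o:8]2)c1>>CC(C)Cc1ccc[c:3]([N:4]=[C:1]=[O:8])c1.O=[C:6]=[O:2]`. One bond has to form, C3-N4, and three have to break: C3-C1, N4-O2 and C6-O8. Reading the labels, C3 is the aryl carbon, bonded to C1 on the left and to N4 on the right. The drawn ring on the left has five atoms, C1, N4, O2, C6 and O8, and C6 also carries a carbonyl oxygen. C1-O8 rises to a double bond, and O2-C6 rises to a double bond. On the right we then have N4 joined to C3 and C1, with O8 on C1, and a separate small molecule built from C6, O2 and the carbonyl oxygen. The isobutyl group on the aryl ring stays as it is. The step drawn here, read from left to right, is a loss of carbon dioxide from a dioxazolone to an isocyanate (the Lossen type).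

We take the saddle point and the minima on both sides as optimised at B3LYP-D3(BJ)/def2-SVP, the level where these geometries were found. Every other level we bring in is a single point on those geometries. That leaves us three questions for the board. How high does the saddle point stand above the reactant? How much does that height differ from level to level? And what does each level give for the energy between the two sides?

What follows is electronic energy at B3LYP-D3(BJ)/def2-SVP in the gas phase wherever nothing else is named, with each barrier counted from the reactant at its lowest located minimum. The dioxazolone faces a barrier in electronic energy above the reactant at its lowest located minimum at B3LYP-D3(BJ)/def2-SVP in the gas phase that comes to 42.1 kcal/mol. For the whole step, the calculation finds a -40.6 kcal/mol reaction energy in electronic energy between the separate, relaxed molecules of the two sides at B3LYP-D3(BJ)/def2-SVP in the gas phase.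

Now we keep the geometries and turn to the next single point. The dioxazolone now faces a barrier in electronic energy above the reactant at its lowest located minimum at M06-2X/6-311+G(d,p)//B3LYP-D3(BJ)/def2-SVP in the gas phase that comes to 47.1 kcal/mol. Going from B3LYP-D3(BJ)/def2-SVP to M06-2X/6-311+G(d,p)//B3LYP-D3(BJ)/def2-SVP, in electronic energy in the gas phase, raises the barrier, counted from the reactant at its lowest located minimum, by 5.0 kcal/mol. The whole step comes out with a -41.3 kcal/mol reaction energy in electronic energy between the separate, relaxed molecules of the two sides at M06-2X/6-311+G(d,p)//B3LYP-D3(BJ)/def2-SVP in the gas phase.

We keep the same geometries for one further single point. Here the dioxazolone faces a barrier in electronic energy above the reactant at its lowest located minimum at ωB97X-D/def2-SVP//B3LYP-D3(BJ)/def2-SVP in the gas phase that comes to 49.4 kcal/mol. The whole step carries a -39.5 kcal/mol reaction energy in electronic energy between the separate, relaxed molecules of the two sides at ωB97X-D/def2-SVP//B3LYP-D3(BJ)/def2-SVP in the gas phase. We write the shift for this level beside the previous one: going from B3LYP-D3(BJ)/def2-SVP to ωB97X-D/def2-SVP//B3LYP-D3(BJ)/def2-SVP, in electronic energy in the gas phase, raises the barrier, counted from the reactant at its lowest located minimum, by 7.3 kcal/mol.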